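Read the groups at the reacting atoms straight off the reaction as drawn: `CC(=O)OC[C:7](COC/[CH:3]=[CH:4]/[CH:6]=[CH2:1])=[CH2:9]>>CC(=O)OC[C@@:7]12COC[C@@H:3]1[CH:4]=[CH:6][CH2:1][CH2:9]2`.

As drawn, from left to right, this step is an intramolecular Diels-Alder reaction.

What sits at C7? An acetoxymethyl group and one end of an ether tether, and its alkene partner C9 is a bare methylene end. What sits at C3? The other end of that tether, so a chain of two methylene groups and one ether oxygen links C3 to C7. At the far end of the diene, C1 is a second bare methylene end.

What is the molecule on the left, then? It is a single open-chain ether. On one side of the oxygen lies a diene running over C3, C4, C6 and C1, with the double bond between C3 and C4 drawn trans. On the other side lies the alkene of C7 and C9, which also carries the acetate ester.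

Which bonds are new on the right? C1-C9 forms, and C3-C7 forms. Which are gone? C9-C7 drops to a single bond, as do C1-C6 and C4-C3, while C6-C4 rises to a double bond.

The product is again one molecule, now bicyclic: a six-membered carbon ring with one double bond, fused to a five-membered ring that holds the ether oxygen. The two rings share C3-C7, with C7 now a quaternary carbon and C3 bearing one hydrogen.

The class is one in which one molecule becomes another; for both reaction energies the reactant side's energy is taken off the product side's: a difference between the reactant and the product, each at its lowest located minimum; energies, geometries and harmonic frequencies alike come from B3LYP-D3(BJ)/def2-SVP, gas phase.

A correction of +4.0 kcal/mol leads from this step's reaction energy of -37.3 kcal/mol in electronic energy to -33.3 kcal/mol with zero-point energy.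

The correction is a change in zero-point energy, the energy that every vibration keeps even at absolute zero: as many molecules leave as entered, and what changes is how stiff the vibrations are.

Over all 14,077 computed steps in which one molecule becomes another, whatever their class, none larger than 26 non-hydrogen atoms, around a median of 0.0 kcal/mol, four in five of the corrections lie from -0.9 kcal/mol to +1.8 kcal/mol; a step of an unknown class can go by its electronic reaction energy alone, give or take 1.8 kcal/mol.

The 360 steps counted for this class have their median correction at +4.1 kcal/mol, and four in five of the corrections lie between +3.6 kcal/mol and +4.6 kcal/mol; this step's own correction lies inside that range.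

To estimate the reaction energy with zero-point energy of a further step of this class, add 4.1 kcal/mol to its electronic reaction energy and allow 0.5 kcal/mol (how far that range reaches from its median); the margins told here describe the correction's spread, not the reaction energy's accuracy.

This step by the coarser rule: -37.3 kcal/mol unchanged, against -33.3 kcal/mol from the calculation, a gap of 4.0 kcal/mol, outside that rule's margin of 1.8 kcal/mol.

With the class known, -37.3 kcal/mol plus 4.1 kcal/mol comes to -33.2 kcal/mol, which leaves 0.1 kcal/mol to the computed -33.3 kcal/mol, inside the class's margin of 0.5 kcal/mol; the nearer estimate is the class's.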